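Look at `C[Si](C)(C)[C:5]1=[CH:6]C[CH:2]=[CH:1]1.FC[CH:3]=[O:7]>>C[Si](C)(C)[C:5]1=[CH:1][C@H:2]2C[C@@H:6]1[O:7][C@@H:3]2CF` and name the bonds for yourself. Two have to be made: C2-C3 and C6-O7. None has to be broken outright. C3-O7 drops to a single bond, C5-C6 drops to a single bond, C2-C1 drops to a single bond, and C1-C5 rises to a double bond.

Where do these atoms sit? Read the labelled diene, `C[Si](C)(C)[C:5]1=[CH:6]C[CH:2]=[CH:1]1`. C5 and C6 share one double bond, C1 and C2 share the other, and a methylene carbon links C6 to C2. The aldehyde, `FC[CH:3]=[O:7]`, brings C3 and O7. C2 and C6 are the ends of the diene, so a new ring of six atoms closes through C1, C2, C3, O7, C6 and C5, and the methylene carbon bridges that ring.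

Now for the one change. Here C5 carries a trimethylsilyl group; in the partner diene, `C[C:5]1=[CH:6]C[CH:2]=[CH:1]1`, C5 carries a methyl group. Nothing else differs. Does C5 take a new bond? No. It is the direct neighbour of C6, the carbon that takes O7.

That leaves you with open questions. What happens to the barrier? Which new bond has come further in each member? Does anything differ at C6?

Here the level is ωB97M-V/def2-TZVP//B3LYP-D3(BJ)/def2-SVP in the gas phase, energies are told in electronic energy and a barrier is measured from the separated molecules, save where something else is named. The members are compared by their exo transition states, and the endo ones are left out. How high is the barrier in each case? In the calculation, from the methyl member to the trimethylsilyl member the barrier in electronic energy above the separated molecules at ωB97M-V/def2-TZVP//B3LYP-D3(BJ)/def2-SVP in the gas phase goes down by 1.3 kcal/mol, from 18.3 kcal/mol to 17.0 kcal/mol.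

Now open up each transition state. By bond order is meant the Wiberg bond order in the IAO basis, by charge the IAO charge, at B3LYP-D3(BJ)/def2-SVP. Begin with C6-O7, the new bond beside the group, and hold it against C2-C3. Which of the two has come further? C2-C3 is further along than C6-O7 at the transition state of the methyl member, and C2-C3 is further along than C6-O7 at the transition state of the trimethylsilyl member.

How do the members compare, bond by bond and atom by atom? The two members are about the same in the share of its change in bond order that C2-C3 has made, the share of its change in bond order that C6-O7 has made, the charge on C2, the charge on C3 and the charge on O7, all at the transition state.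

Now turn to C6 itself, the neighbour of C5. What charge does it carry? The charge on C6 at the transition state of the methyl member, -0.01 e, is more negative than that at the transition state of the trimethylsilyl member, 0.02 e.

And where does each transition state stand on its path? The transition state is central in both members.

Where does the step end, once `C[Si](C)(C)C1=C[C@H]2C[C@@H]1O[C@@H]2CF` and `CC1=C[C@@H]2C[C@H]1O[C@H]2CF` have formed? The reaction energy in electronic energy between the separate, relaxed molecules of the two sides at ωB97M-V/def2-TZVP//B3LYP-D3(BJ)/def2-SVP in the gas phase for the trimethylsilyl member, -16.5 kcal/mol, is lower than that for the methyl member, -14.9 kcal/mol.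

One more pair of barriers remains, for you to set beside the first. The barrier in electronic energy above the separated molecules at B3LYP-D3(BJ)/def2-SVP in the gas phase for the methyl member, 13.8 kcal/mol, is higher than that for the trimethylsilyl member, 12.2 kcal/mol.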